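Shown `O=C1CC[N+:4](=[CH2:5])[N-:6]1.N#CC[C:1]#[CH:8]>>N#CC[C:1]1=[CH:8][N:6]2C(=O)CC[N:4]2[CH2:5]1`, the forecaster thought that the alkyne should be only weakly activated, with the cyano group one carbon removed from the triple bond.

The step drawn here, read from left to right, is a 1,3-dipolar cycloaddition of an azomethine imine to an alkyne. Partner A is `[CH2:5]=[N+:4]1CCC(=O)[N-:6]1`, which bears N4, C5 and N6, and partner B is `[CH:8]#[C:1]CC#N`, which bears C1 and C8. In partner A the methylene carbon C5 is double-bonded to the positively charged N4, and N6 carries the negative charge next to the carbonyl group. In partner B, C1 bears the cyanomethyl group and C8 is the terminal alkyne carbon. Two bonds form, C5-C1 and N6-C8, while C5-N4 drops to a single bond and C1-C8 drops from a triple to a double bond. The product `N#CCC1=CN2C(=O)CCN2C1` holds two five-membered rings fused together.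

The forecaster reasoned that a dipole stabilised by its carbonyl group and a weakly activated alkyne should need a barrier somewhat above that of a strongly activated alkyne. It also thought that this barrier should stay well below what an unactivated alkene would need. The forecaster expected the carbon-carbon bond to be the shorter of the two at the transition state, as the stronger and more covalent partner. It reasoned that the nitrogen-carbon bond should stay longer, since the charge on the nitrogen is delocalised and the terminal alkyne carbon should be less electron-rich. The forecaster concluded that a strongly exothermic addition should have an early transition state, with the forming bonds still long and the triple bond only slightly bent.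

Now for the calculation, with energy ahead of geometry. What follows is electronic energy at ωB97M-V/def2-TZVP on geometries from B3LYP-D3(BJ)/def2-SVP in the gas phase, with each barrier counted from the separated molecules, wherever nothing else is named. The calculation gives a barrier of 3.9 kcal/mol above the separated molecules, in electronic energy at B3LYP-D3(BJ)/def2-SVP in the gas phase. The number to work with is a barrier of 8.0 kcal/mol above the separated molecules, in electronic energy at ωB97M-V/def2-TZVP//B3LYP-D3(BJ)/def2-SVP in the gas phase. The blind forecast of 17.0 kcal/mol for the barrier in electronic energy above the separated molecules at ωB97M-V/def2-TZVP//B3LYP-D3(BJ)/def2-SVP in the gas phase turned out 9.0 kcal/mol too high.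

What does it take to bring the two molecules to that point? The electronic distortion energy of partner A at B3LYP-D3(BJ)/def2-SVP in the gas phase, 11.2 kcal/mol, and that of partner B, 10.9 kcal/mol, are about the same. Set against this distortion stands an electronic interaction energy of -18.1 kcal/mol between the two distorted partners at the transition state at B3LYP-D3(BJ)/def2-SVP in the gas phase. The full step, read from left to right, carries a reaction energy that comes to -61.2 kcal/mol between the separate, relaxed molecules of the two sides, in electronic energy at ωB97M-V/def2-TZVP//B3LYP-D3(BJ)/def2-SVP in the gas phase.

Which way does charge run between the two molecules? Partner A has the HOMO of partner A at -6.2 eV at B3LYP-D3(BJ)/def2-SVP and the LUMO of partner A at -1.7 eV at B3LYP-D3(BJ)/def2-SVP. Partner B has the HOMO of partner B at -8.1 eV at B3LYP-D3(BJ)/def2-SVP and the LUMO of partner B at 0.0 eV at B3LYP-D3(BJ)/def2-SVP. The gap from the HOMO of partner A to the LUMO of partner B at B3LYP-D3(BJ)/def2-SVP, 6.3 eV, and the gap from the HOMO of partner B to the LUMO of partner A at B3LYP-D3(BJ)/def2-SVP, 6.4 eV, are about the same. Bond orders are Wiberg bond orders in the IAO basis and charges are IAO charges, at B3LYP-D3(BJ)/def2-SVP. In the structure at the top of the climb, partner A has given up 0.07 e of charge at the transition state, and partner B has taken up 0.07 e of charge at the transition state.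

Next comes the geometry of the two new bonds. The optimised structure has a C5-C1 distance of 2.24 Å at the transition state. The forecast of 2.20 Å for C5-C1 turned out 0.04 Å too short, which counts as a hit. The second new bond comes in with an N6-C8 distance of 2.19 Å. The forecast of 2.45 Å for N6-C8 turned out 0.26 Å too long. For scale, the finished ring has a C5-C1 distance of 1.52 Å at the product end of the path and an N6-C8 distance of 1.38 Å.

Distances alone give a chemist only part of the story, so bond orders come in here. For the new bonds, the bond order of C5-C1 at the transition state, 0.32, and that of N6-C8, 0.29, are about the same. The bonds already present in the two molecules show a C5-N4 bond order of 1.41 at the transition state and a C1-C8 bond order of 2.51. The path has a single stage. At the transition state, C5-C1 and N6-C8 are about equally far along. In figures, C5-C1 has made 32% of its change in bond order at the transition state, and N6-C8 has made 27% of its change in bond order. On average the two forming bonds stand at 29% of their change in bond order. On where the saddle point stands along the path, the blind forecast that the transition state would be early holds: the saddle point is early.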